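`C/[C:5](O)=[C:1](/N)[CH:7](C)[OH:2]`

Put your finger on C7-O2, the bond that breaks in the opening step, and keep it there while we read the molecule around it. The starting molecule is `C/C(O)=C(/N)C(C)O`, and with labels on the atoms that matter it reads `C[CH:7]([OH:2])/[C:1](N)=[C:5](/O)[CH3:9]`. What sits on C7? A methyl group, a hydrogen, the hydroxyl oxygen O2 with H2 on it, and C1. What sits on C1? An amino group and a double bond to C5. And C5 carries a hydroxyl group of its own and the methyl carbon C9. You have, then, an alcohol carbon at one side and an enol carbon at the other side, three carbons in a row: C7, C1, C5.

Now to the change itself: in step 1 C5-O2 forms and C7-O2 breaks. The hydroxyl group changes its carbon as one unit: O2 holds H2 on both sides of this step. Which atoms make up the reacting ring? O2, C7, C1 and C5, a ring of four atoms at the saddle point.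

Where does O2 stand in that one picture? The optimised saddle point has 2.42 Å for C5-O2 and 2.33 Å for C7-O2 at the saddle point of step 1. A length is one measure of a bond, and you will want a second one beside it. A word on what that second measure is: the bond orders are of Wiberg's kind, in the IAO basis and the charges are IAO charges, at B3LYP-D3(BJ)/def2-SVP on the data set's geometries. On that measure the oxygen shows a C5-O2 bond order of 0.24 at the saddle point of step 1 and a C7-O2 bond order of 0.29. And the row of three carbons? There you find a C1-C5 bond order of 1.25 and a C7-C1 bond order of 1.53.

Now the product, `C/C=C(\N)C(C)(O)O`, with labels `C/[CH:7]=[C:1](\N)[C:5](O)([OH:2])[CH3:9]`. Read it off atom by atom. C5 has four single bonds: to C1, to C9, to its own hydroxyl oxygen and to O2. C7 holds a hydrogen, a methyl group and a double bond to C1, and it has no oxygen. Between the two drawings C7-C1 rises to a double bond and C1-C5 drops to a single bond. What kind of carbon is C5 now? One with two hydroxyl groups and a methyl group on it, next to the amino-substituted double bond.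

One remark on bookkeeping before we move on. Which of several like atoms carries a label into the next step is our convention, no finding; otherwise an atom keeps its label throughout.

In the labelled reactant of the second step, pick out three neighbours: C9 on C5, O2 on C5, H2 on O2. What changes among them? The entry for the second step says that in step 2 C9-H2 forms and O2-H2 and C5-C9 break. The reacting atoms C5, O2, H2 and C9 form a ring of four atoms at the saddle point. How are the three changing bonds stretched in this picture? The geometry has 1.50 Å for C9-H2 and 1.20 Å for O2-H2 and 2.20 Å for C5-C9 at the saddle point of step 2. Translated into bond orders, you get a C9-H2 bond order of 0.29, an O2-H2 bond order of 0.40 and a C5-C9 bond order of 0.33. One bond of the ring remains to be asked about. C5-O2 rises to a double bond between the two drawings of this step. At the saddle point the calculation assigns it a C5-O2 bond order of 1.15.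

The products are `C/C=C(\N)C(=O)O` and `C`, with labels `C/[CH:7]=[C:1](\N)[C:5](O)=[O:2]` and `[CH4:9]`. What is the small one? C9 holds four hydrogens, the former H2 among them: that is methane. What is left on C5? A hydroxyl group, a double bond to O2, and C1. That makes a carboxylic acid group, attached to the carbon-carbon double bond that bears the amino group. From the first structure to the last, by the labels: C5-O2 and C9-H2 are there at the end and were not at the start; C7-O2, O2-H2 and C5-C9 were there at the start and are not at the end.

How high does each of these pictures stand, and where does this chain of steps come out as a whole?

A barrier counts from the side before its step, each molecule optimised on its own, and stands, like every energy here, at B3LYP-D3/TZVP in the gas phase; all are electronic energies, without zero-point or thermal corrections. From the RGD1 data set come the energies, at B3LYP-D3/TZVP; from us the bond orders and charges, at B3LYP-D3(BJ)/def2-SVP on its geometries; the set tied each saddle point to its reaction by a trained classifier and reports no path followed from any of them at a DFT level. Each step is an entry of its own in the data set; we have joined them: one entry's product is the next entry's reactant, and its energies in the two entries agree within 0.05 kcal/mol. Whether a molecule would take this road, the numbers do not say. Step by step, in kcal/mol from the starting molecule, a minus sign for below: barrier 47.3, saddle point 47.3, product -7.8; barrier 74.9, saddle point 67.1, products -18.4.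

Stand on the product of the first step and look both ways: the way on from the product of step 1, 74.9 kcal/mol to get over step 2's saddle point, is higher than the way back, 55.1 kcal/mol to get over step 1's. Now place the second saddle point on the common scale: the saddle point of step 2 lies 67.1 kcal/mol above the starting molecule: the product of step 1 lies 7.8 kcal/mol below the starting molecule, and step 2's barrier of 74.9 kcal/mol comes on top of that. Of all the points on this profile, the saddle point of step 2, 67.1 kcal/mol above the starting molecule, is the highest point of this chain. As for the acid and methane, the end of this chain lies 18.4 kcal/mol below the starting molecule. And on the barriers themselves: the largest barrier, 74.9 kcal/mol, is step 2's, and no rise to a later saddle point is larger: judged by electronic energy, step 2 is the slowest step of this chain.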